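The drawn structures are all that can be taken on trust: `c1c(-c2ccc(C3CCCCC3)cc2)n(nc1CN1S(c2c([CH2:8]1)cccc2)(=O)=O)C(C)(C)C.c1ccc2C(=O)[N:9](C(c2c1)=O)[O:5]>>S1(=O)(c2c(cccc2)[CH:8]N1Cc1nn(c(-c2ccc(cc2)C2CCCCC2)c1)C(C)(C)C)=O.[OH:5][N:9]1C(=O)c2c(cccc2)C1=O`. In the substrate, C8 belongs to a five-membered ring, is bonded to a carbon of the fused benzene ring and to the ring nitrogen, and carries H8. In the phthalimide oxyl, O5 is bonded to N9. Between the two sides, C8-H8 breaks and H8-O5 forms.

Read left to right, the step is a hydrogen atom transfer to the phthalimide N-oxyl radical.

What has to be known? How high the barrier is, and how long C8-H8 and H8-O5 are at the saddle point. The forecaster had the structures, the bonds that change, the method and the questions, and no number. The forecaster reasoned that C8 would be activated in two ways, as a benzylic centre and as a neighbour of the ring nitrogen. It thought the lone pair of that nitrogen would help only weakly because the sulfonyl group would draw on it. The forecaster judged the polar match with the electrophilic oxyl to be only moderate. The forecaster reasoned that a bound reference would add a little to the height. For a transfer between carbon and oxygen, the forecaster pictured a roughly symmetric transition state. It expected the oxygen-hydrogen distance to come out a bit shorter than the carbon-hydrogen distance, because an oxygen-hydrogen bond should be intrinsically shorter.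

Any height needs its terms named: gas-phase electronic energy is meant, measured from the two partners' complex. Both geometries and energies stem from OrbMol v2, which is a neural network potential. The potential was trained to match ωB97M-V/def2-TZVPD. Electronic energies were corrected by a small network trained on related steps at the potential's target DFT level.

So how high is the step? The calculation arrives at a barrier that comes to 16.9 kcal/mol. The blind guess of 12.0 kcal/mol for the barrier lies 4.9 kcal/mol under the calculated value. The start is one located arrangement of the partners, in one conformer, which need not be the lowest.

And what is the balance between the two sides? The step carries a -12.6 kcal/mol reaction energy between the two end minima, with the products together as one complex.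

Does the oxyl change beyond taking up H8? For the bond between N9 and O5, the optimised structures have an N9-O5 separation of 1.25 Å at the path's start, then N9-O5 measuring 1.32 Å at the saddle point, then N9-O5 measuring 1.36 Å at the product end of the path.

What of the bond that breaks? The computation yields C8-H8 at 1.10 Å at the path's start, and then C8-H8 measuring 1.27 Å at the saddle point. The forecast of 1.28 Å for C8-H8 is 0.01 Å longer than the calculated value.

What of the bond that forms? The calculation records H8-O5 measuring 0.98 Å at the path's product end, and beside it H8-O5 measuring 1.29 Å at the saddle. The guess of 1.23 Å for H8-O5 is 0.06 Å shorter than the calculated value. Zero-point energy is missing from the electronic energies, while a hydrogen moves in this step. The drawing leaves out a hydrogen bond from the former H8 to a sulfonyl oxygen (three bonds from C8), present at the end.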